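`Fc1cccc(C[N+:8]([B-:4](F)(F)[CH2:2][CH:3]=[CH2:6])=[CH2:5])c1>>Fc1cccc(C[N:8]([B:4](F)F)[CH2:5][CH2:6][CH:3]=[CH2:2])c1`

`CCCC[N+:8]([B-:4](F)(F)[CH2:2][CH:3]=[CH2:6])=[CH2:5]>>CCCC[N:8]([B:4](F)F)[CH2:5][CH2:6][CH:3]=[CH2:2]`

One class holds both reactions shown: taken from left to right as drawn, either one is a transfer of the allyl group from boron to the imine carbon within the adduct of an allylborane with an imine, over a ring of six, giving an aminoborane.

Same core in both reactions, so one description covers both. On the left-hand side, B4 carries two fluorines and is bonded to N8 and to C2. C2 is bonded to C3, and C3 is double-bonded to the terminal carbon C6. N8 is double-bonded to the methylene carbon C5. N8 has a formal plus charge and B4 a formal minus charge.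

On the right-hand side, the molecule is neutral. B4 is bonded to N8 and its two fluorines, and C5 now heads a chain that runs through C6 and C3 to a terminal C2.

Bond changes, told once: C6-C5 is the new bond, and C2-B4 is lost. C3-C2 rises to a double bond, while C6-C3 and N8-C5 each drop to a single bond.

The one changed group: the 3-fluorophenyl member, drawn first, has a 3-fluorophenyl group where the propyl member, drawn second, has a propyl group. In both members and on both sides, this group sits on a methylene carbon bonded to N8. N8 has bonds that change; that methylene carbon has none. The group is therefore further off, two bonds from N8.

Both reaction energies are defined alike: the difference between the reactant and the product, each at its lowest located minimum, with the left-hand side subtracted; what is compared throughout is the electronic reaction energy at B3LYP-D3(BJ)/def2-SVP; structures are not part of the comparison: reactants and products are the gas-phase ones in both media; a difference of 1.0 kcal/mol or less is too close to call; above that, the lower reaction energy is the more negative or less positive one.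

The reaction energies in the gas phase are -24.6 kcal/mol (the 3-fluorophenyl member) and -22.4 kcal/mol (the propyl member); the 3-fluorophenyl member's reaction energy is the lower of the two, by 2.2 kcal/mol.

For the reaction energy in a conductor-like polarizable continuum model of acetonitrile the calculation returns -19.6 kcal/mol for the 3-fluorophenyl member and -16.9 kcal/mol for the propyl member; the 3-fluorophenyl member's reaction energy is the lower of the two, by 2.7 kcal/mol.

The difference, the propyl member's reaction energy less the 3-fluorophenyl member's, is what a formal exchange would cost or give: the propyl member's reaction forwards together with the 3-fluorophenyl member's backwards.

Between the gas phase and the conductor-like model of acetonitrile the shifts in reaction energy are +5.0 kcal/mol for the 3-fluorophenyl member, +5.5 kcal/mol for the propyl member; that takes the difference from +2.2 kcal/mol to +2.7 kcal/mol: a change of 0.5 kcal/mol.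

In this class, where 182 pairs of 134 reactions are counted, one reaction energy shifts by 5.5 kcal/mol and a pair's difference by 0.6 kcal/mol (median sizes); in eight pairs out of ten the difference changes by 1.2 kcal/mol at most; a lower member can be named in the gas phase in 102 pairs: in the conductor-like model of acetonitrile the same member is lower in 86, the other in none, and the call is too close in 16; this pair is one of the pairs counted for the class.

For one more pair from the class, take the difference in the conductor-like model of acetonitrile to be its value in the gas phase: within 1.2 kcal/mol of that value eight times out of ten; the lower member stays the lower in 86 of 102 pairs that can be ranked; for a single reaction energy the median shift is 5.5 kcal/mol: at least twice a difference's 0.6 kcal/mol; the accuracy of the continuum model is not what these counts test.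

This pair: a change of 0.5 kcal/mol in the difference, within the 1.2 kcal/mol that covers eight pairs in ten; in the gas phase as in the conductor-like model of acetonitrile, the lower reaction energy belongs to the 3-fluorophenyl member.

How often such an estimate holds was counted on some computed cases of the class; for further cases it may hold less often.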